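Student: When these two molecules react, which bonds change, and in what order do they change?

Tutor: Let us take it slowly, and start at the reactant end, with the reaction as drawn: `N=[C:6](N)[NH2:1].C/[N:7]=[CH:8]\O>>[H]/N=[C:6](/N)[N:7](C)[CH:8](O)[NH2:1]`. Read the left side atom by atom. C6 is the central carbon of the one molecule. It carries three nitrogens, and N1 is one of them, an amino nitrogen. In the other molecule, N7 bears a methyl group and is doubly bonded to C8, and C8 carries a hydroxyl group.

Now read the right side. N1 sits on C8, next to the hydroxyl group. N7 is bonded to C6, and it still bears its methyl group and stays bonded to C8. C6 keeps its other two nitrogens. So C8-N1 forms, N7-C6 forms, C6-N1 breaks, and C8-N7 drops to a single bond. The reacting atoms C6, N1, C8 and N7 form a ring of four atoms at the transition state.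

We need two conventions for the numbers. Barriers are counted from the complex of the two partners; unless something else is named they are given in electronic energy, in the gas phase, at B3LYP-D3(BJ)/def2-SVP. Also, charges are IAO charges and bond orders are Wiberg bond orders in the IAO basis.

Now we walk the path from the reactant end. The atoms to look at are C8 and N1. At 26% of the stretch of the path in which the bonds change the electronic energy at B3LYP-D3(BJ)/def2-SVP in the gas phase is 57.2 kcal/mol above the complex of the two partners, with C8-N1 at 1.81 Å (bond order 0.41), N7-C6 at 2.39 Å (0.04), C6-N1 at 1.47 Å (0.93).

How high is the top of the climb? The calculation gives a barrier of 66.7 kcal/mol in electronic energy above the complex of the two partners at B3LYP-D3(BJ)/def2-SVP in the gas phase. Beside it stands a barrier of 63.9 kcal/mol in electronic energy above the complex of the two partners at ωB97M-V/def2-TZVP//B3LYP-D3(BJ)/def2-SVP in the gas phase.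

Where on the path does the transition state lie? The transition state lies at 48% of the stretch of the path in which the bonds change, and judged by how far the bond changes have come, the transition state is central.

Do the bonds change together, or one after the other? Along the path C8-N1 changes before N7-C6, and along the path C8-N1 changes before C6-N1. The path has a single stage. Bond by bond, C8-N1 reaches half of its change at 31% of the stretch of the path in which the bonds change, N7-C6 reaches half of its change at 59% of that stretch, and C6-N1 reaches half of its change at 65% of that stretch.

Now turn to C6-N1, the bond that breaks, and to N7, the atom that takes its place on C6. At 99% of the stretch of the path in which the bonds change the electronic energy at B3LYP-D3(BJ)/def2-SVP in the gas phase is 31.5 kcal/mol above the complex of the two partners, with C8-N1 at 1.45 Å (bond order 0.99), N7-C6 at 1.51 Å (0.91), C6-N1 at 2.17 Å (0.09). At 99% of that stretch the path is not yet at its end: the energy there lies 23.8 kcal/mol above the minimum at the product end of the path. For the path as a whole, the calculation has a reaction energy of 7.7 kcal/mol in electronic energy between the minima at the two ends of the path at B3LYP-D3(BJ)/def2-SVP in the gas phase.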